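We look first at the groups on the reacting carbons, as drawn in `C[Si](C)(C)C[C:2]1=[C:4](C#N)[C@H:5]2O[C@@H:6]1[CH:8]=[CH:3]2>>C[Si](C)(C)C[c:2]1[c:4](C#N)[cH:5]o[cH:6]1.[CH:3]#[CH:8]`. The trimethylsilylmethyl group sits on C2 and the cyano group sits on C4. C2 is joined to the bridgehead C6, C4 is joined to the bridgehead C5, and an oxygen links the two bridgeheads. The other bridge, C3 and C8, carries only hydrogens. C5-C3 and C6-C8 break, so that bridge leaves as `C#C` and the rest of the skeleton becomes `C[Si](C)(C)Cc1cocc1C#N`.

As drawn, from left to right, this step is a retro-Diels-Alder loss of an alkyne from a 7-oxanorbornadiene to a furan.

What might we ask of such a step? The forecaster reasoned that the two groups would change the barrier little from that of the bare ring system. The climb should be set by stretching two strong single bonds before the new furan ring offers much stabilisation. The forecaster thought that forming the furan would drive the step. The expelled alkyne would weigh against that as a small high-energy fragment. The forecaster reasoned that adding a furan to an alkyne would be mildly downhill, so its reverse should lie slightly uphill.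

Now for the energies. Barriers are counted from the reactant at its lowest located minimum; unless something else is named they are given in electronic energy, in the gas phase, at ωB97M-V/def2-TZVP//B3LYP-D3(BJ)/def2-SVP. The calculation gives a barrier in electronic energy above the reactant at its lowest located minimum at ωB97M-V/def2-TZVP//B3LYP-D3(BJ)/def2-SVP in the gas phase that comes to 44.0 kcal/mol. The blind forecast of 31.0 kcal/mol for the barrier in electronic energy above the reactant at its lowest located minimum at ωB97M-V/def2-TZVP//B3LYP-D3(BJ)/def2-SVP in the gas phase lies 13.0 kcal/mol under the calculated value.

We now walk through the kinds of energy. Next on the board stands a barrier in electronic energy with zero-point energy above the reactant at its lowest located minimum at ωB97M-V/def2-TZVP//B3LYP-D3(BJ)/def2-SVP in the gas phase that comes to 40.5 kcal/mol. Below it we write a barrier in enthalpy above the reactant at its lowest located minimum at ωB97M-V/def2-TZVP//B3LYP-D3(BJ)/def2-SVP in the gas phase that comes to 41.2 kcal/mol. The following line holds a barrier in free energy (harmonic, 1 atm) above the reactant at its lowest located minimum at ωB97M-V/def2-TZVP//B3LYP-D3(BJ)/def2-SVP in the gas phase that comes to 39.6 kcal/mol.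

The treatment of low modes after Grimme places each vibration's entropy between that of a harmonic oscillator and that of a free rotor, closer to the rotor the softer the vibration, while zero-point energy and enthalpy stay harmonic. The last entry of this column is a barrier in free energy (low modes after Grimme, 1 M) above the reactant at its lowest located minimum at ωB97M-V/def2-TZVP//B3LYP-D3(BJ)/def2-SVP in the gas phase that comes to 39.8 kcal/mol.

Now we keep the geometries and change the method. The barrier in electronic energy above the reactant at its lowest located minimum in the gas phase, always with the saddle point and the minima on both sides as optimised at B3LYP-D3(BJ)/def2-SVP, comes to 40.1 kcal/mol at B3LYP-D3(BJ)/def2-SVP, 41.9 kcal/mol at B3LYP-D3(BJ)/6-31G(d), 41.1 kcal/mol at M06-2X/6-311+G(d,p), 46.6 kcal/mol at ωB97X-D/def2-SVP and 44.0 kcal/mol at ωB97M-V/def2-TZVP.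

Continuum media come last. Going from the gas phase to the SMD (solvation model based on density) continuum model of acetonitrile at B3LYP-D3(BJ)/def2-SVP, in electronic energy, raises the barrier, counted from the reactant at its lowest located minimum, by 1.7 kcal/mol. Changing the medium once more, going from the gas phase to a conductor-like polarizable continuum model of toluene at B3LYP-D3(BJ)/def2-SVP, in electronic energy, moves the barrier, counted from the reactant at its lowest located minimum, by 0.2 kcal/mol, which counts as about the same.

Where does the step lead? The path closes with a 15.8 kcal/mol reaction energy in electronic energy between the minima at the two ends of the path at ωB97M-V/def2-TZVP//B3LYP-D3(BJ)/def2-SVP in the gas phase. We also note a 13.3 kcal/mol reaction energy in electronic energy between the minima at the two ends of the path at B3LYP-D3(BJ)/def2-SVP in the gas phase. The two products show a 20.2 kcal/mol reaction energy in electronic energy between the separate, relaxed molecules of the two sides at ωB97M-V/def2-TZVP//B3LYP-D3(BJ)/def2-SVP in the gas phase. The blind forecast of 3.0 kcal/mol for the reaction energy in electronic energy between the separate, relaxed molecules of the two sides at ωB97M-V/def2-TZVP//B3LYP-D3(BJ)/def2-SVP in the gas phase lies 17.2 kcal/mol under the calculated value.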